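`C/[N:2]=[N+:5](\C)[N-:3]C(=O)C(F)(F)F.COC(=O)O[CH:7]=[CH2:8]>>COC(=O)O[C@@H:7]1[N:2](C)[N:5](C)[N:3](C(=O)C(F)(F)F)[CH2:8]1`

`C/[N:2]=[N+:5](\C)[N-:3]C(=O)C(F)(F)F.C[CH:7]=[CH2:8]>>C[N:2]1[N:5](C)[N:3](C(=O)C(F)(F)F)[CH2:8][C@H:7]1C`

The two reactions shown share their class: either one, taken from left to right as drawn, is a 1,3-dipolar cycloaddition of an azimine to an alkene.

One group is swapped between the two reactions: the alkene carbon C7 bears a methoxycarbonyloxy group, joined through its oxygen, in the methoxycarbonyloxy member, and a methyl group in the methyl member. On the left-hand side of each reaction stand two separate molecules. One is the alkene, with its double bond between C7 and C8 and a bare methylene end at C8. The other is the azimine, a chain of three nitrogens, N2, N5 and N3, with a methyl group on N2, a methyl group on N5 and a trifluoroacetyl group on N3. It is drawn with a double bond between N2 and N5, a positive charge on N5 and a negative charge on N3. On the right-hand side of each reaction stands one molecule with a five-membered ring and no formal charges. Two bonds form, in both members alike: N2-C7 and N3-C8. N2-N5 drops to a single bond, and C7-C8 drops to a single bond. The ring runs C7, N2, N5, N3, C8 and closes on C7. The swapped group sits directly on C7, an atom whose bonds change, on both sides of the reaction; on the right-hand side, C7 is the ring carbon bonded to N2 and C8.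

For both members the reaction energy is taken between the separate, relaxed molecules of the two sides, right-hand side less left-hand side; the reaction energies compared come from the single level B3LYP-D3(BJ)/def2-SVP, for the gas phase; lower means further towards the negative; at 1.0 kcal/mol or less apart, two reaction energies are too close to call; the four numbers rest on the structures optimised at B3LYP-D3(BJ)/def2-SVP, on which the harmonic frequencies are computed at the same level; the conditions behind a free energy are an ideal gas at 1 atm for each molecule, and 298.15 K; where two molecules become one, the free motion of two is traded for vibration in one, and the entropy so lost puts the reaction energy in free energy above the electronic one.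

In electronic energy, -52.9 kcal/mol is computed as the reaction energy of the methoxycarbonyloxy member, -44.8 kcal/mol as that of the methyl member; the two differ by 8.1 kcal/mol, with the methoxycarbonyloxy member the lower.

Taken in free energy, the reaction energy is -33.2 kcal/mol in the methoxycarbonyloxy member's case and -25.5 kcal/mol in the methyl member's; the difference comes to 7.7 kcal/mol, and the lower value belongs to the methoxycarbonyloxy member.

The difference, the methyl member's reaction energy less the methoxycarbonyloxy member's, is itself a reaction energy: that of a formal exchange, the methyl member's reaction run forwards and the methoxycarbonyloxy member's run backwards.

The step from electronic energy to free energy changes the reaction energy of the methoxycarbonyloxy member by +19.7 kcal/mol and that of the methyl member by +19.3 kcal/mol; the difference between the two changes by 0.4 kcal/mol, from +8.1 kcal/mol to +7.7 kcal/mol.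

For this class the count runs over 289 pairs, which draw on 214 reactions: the median shift of a reaction energy is 19.2 kcal/mol in size, the median change of a difference 0.6 kcal/mol; eight in ten differences change by 1.0 kcal/mol or less; 224 pairs can be ranked in electronic energy, and in free energy the ranking is unchanged in 208, reversed in none and lost, as too close, in 16; this pair is part of that count.

On a further pair from this class, carry the difference in electronic energy over unchanged; eight times out of ten the difference in free energy lies within 1.0 kcal/mol of that; of the 224 ranked pairs the ranking survives in 208; one reaction energy alone shifts by 19.2 kcal/mol in the median, at least double the 0.6 kcal/mol of a difference; the accuracy of the harmonic treatment is not what these counts test.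

This pair's own difference changes by 0.4 kcal/mol between the two settings, within the rule's 1.0 kcal/mol; the ranking is the same both times: the methoxycarbonyloxy member lies lower in electronic energy and in free energy.

How often such an estimate holds was counted on some computed cases of the class; for further cases it may hold less often.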